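`C[C@@H]1Cc2noc(Cc3ccc(C#N)cc3)c2[C:6](=[O:4])C1.[RuH2:1]<-1<-2(<-[P](C(C)C)(CC[NH:3]1CC[P]2(C(C)C)C(C)C)C(C)C)<-[C-]#[O+]`

A: The organic partner is a ketone: its carbonyl carbon C6, double-bonded to oxygen O4, sits in a six-membered ring that carries a methyl group and is fused to an isoxazole bearing a cyanobenzyl group. Here is the whole step: `C[C@@H]1Cc2noc(Cc3ccc(C#N)cc3)c2[C:6](=[O:4])C1.[RuH2:1]<-1<-2(<-[P](C(C)C)(CC[NH:3]1CC[P]2(C(C)C)C(C)C)C(C)C)<-[C-]#[O+]>>C[C@@H]1Cc2noc(Cc3ccc(C#N)cc3)c2[C@@H:6]([O-:4])C1.[RuH+:1]<-1<-2(<-[C-]#[O+])<-[P](C(C)C)(CC[NH:3]1CC[P]2(C(C)C)C(C)C)C(C)C`.

B: Where does that ketone lie in relation to the ruthenium partner?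

A: At the start the two molecules lie together as one complex.

B: And what sits on the metal?

A: In the starting complex Ru1 holds carbon monoxide and an amine pincer with two diisopropylphosphino arms. A second hydride sits on Ru1 beside H1, and the pincer nitrogen N3 carries H3.

B: Which atoms move?

A: As the drawing has it, C6-H1 forms, and Ru1-H1 breaks.

B: What kind of step is that?

A: The step is the shift of a hydride from a pincer complex of ruthenium to a carbonyl group, as far as the ion pair.

B: The drawing leaves me with questions. Does H1 part from the metal entirely once it reaches C6, and does H3 leave N3 for O4?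

A: OrbMol v2 (a neural network potential) gave the energies and structures. No bond lengths are given for the start and the end, as too few were checked.

B: Then how far has H1 travelled at the transition state?

A: At the transition state C6-H1 is 1.57 Å, and Ru1-H1 comes to 1.80 Å at the saddle. The angle Ru1-H1-C6 measures 147° in the transition state.

B: And what about the atoms around H3?

A: N3-H3 is 1.03 Å at the saddle point, while O4···H3 comes to 1.85 Å at the transition state. The angle N3-H3-O4 is 152° at the transition state. O4-C6 measures 1.26 Å at the saddle point. Ru1-N3 is 2.18 Å at the saddle.

B: Now my questions: where do H1 and H3 finish?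

A: It is not drawn, but at the end H1 is still held by Ru1 as well. At the end H3 is still on N3 and holds O4, and the two ions lie together as a pair.

B: What about the energies?

A: OrbMol v2 imitates ωB97M-V/def2-TZVPD, and a small network taught at that level on like steps corrected the electronic energies.

B: What do they omit?

A: Zero-point energy is not part of the electronic energies, while a hydrogen moves in this step.

B: And how tall is the barrier?

A: Gas-phase electronic energy is meant, measured from the starting form. The path crosses a saddle point 15.5 kcal/mol above the start. The start is one located arrangement of the partners, in one conformer, which need not be the lowest.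

B: Where does the path finish?

A: Counted from the start, the final form is 11.8 kcal/mol higher.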